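Bonds to account for in `c12n([C@H]3CN(CC3)C(=O)[CH:1]=[CH2:7])cc(c2c(N)ncn1)-c1cc2c(s1)c(cc(c2)C)OC.C[CH:9]C>>n1c2n([C@H]3CN(CC3)C([CH:1][CH2:7][CH:9](C)C)=O)cc(c2c(nc1)N)-c1sc2c(c1)cc(C)cc2OC`: C7-C9 forms, and C7-C1 turns into a single bond. No bond breaks outright.

Now, what sits on those atoms. C9 is the radical carbon of the isopropyl radical and carries two methyl groups and one hydrogen. C7 is the methylene end of the alkene and carries two hydrogens. C1 carries one hydrogen and the carbonyl group, and that carbonyl carbon is bonded to a nitrogen inside a five-membered ring. The fused ring systems of the substrate hang off that five-membered ring, and none of their atoms carries a label. In the product the radical carbon is C1, beside the carbonyl group, and C9 is bonded to C7.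

The change drawn is an addition of a carbon radical to the unsubstituted end of an alkene that bears a carbonyl group.

Open questions for these notes. How long is C7-C9 in the transition state, set against the finished bond? How much has C7-C1 stretched there, compared with the alkene in the reactant and the single bond in the product? How high is the barrier, and where does the product lie in energy?

Geometry comes next. The saddle point shows C7-C9 measuring 2.34 Å at the saddle, beside C7-C9 measuring 1.55 Å in the path's last minimum. For the alkene bond, the three pictures give C7-C1 of length 1.32 Å at the reactant end of the path, C7-C1 measuring 1.35 Å in the transition state and C7-C1 measuring 1.48 Å in the path's last minimum.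

Now the energies. One note on these numbers: the measure is gas-phase free energy (Grimme's treatment of low modes, 298 K, 1 atm), from the partners' complex. Behind the energies and coordinates stands OrbMol v2, which is a neural network potential. For this addition the computation yields a barrier of 7.8 kcal/mol. The overall balance comes to a reaction energy of -20.1 kcal/mol from start to end of the path. The barrier starts from a single arrangement and conformer of the partners, and a lower one is not ruled out. The potential stands in for ωB97M-V/def2-TZVPD.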